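`Nc1c2n[c:2](n(c2ncn1)Cc1ccccc1)[O-:4].[CH3:3][Br:7]`

At the transition state of the step below, how far have the two bonds at the methyl carbon C3 changed, and how large is the barrier? The step as drawn is `Nc1c2n[c:2](n(c2ncn1)Cc1ccccc1)[O-:4].[CH3:3][Br:7]>>C(n1[c:2](nc2c(ncnc21)N)[O:4][CH3:3])c1ccccc1.[Br-:7]`. The drawing shows an SN2 attack on an alkyl halide by an aryloxide.

In the substrate, a six-membered ring bearing an amino group is fused to a five-membered ring. C2 belongs to the five-membered ring, stands between two ring nitrogens and carries O4, the atom with the negative formal charge. One of those two nitrogens bears a benzyl group. The bromomethane is neutral, and its carbon C3 carries three hydrogens and Br7. Two bonds have to change: O4-C3 forms and C3-Br7 breaks. In the product, O4 is neutral and bonded to both C2 and C3, while Br7 is a bromide anion.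

What angle do O4, C3 and Br7 make at the saddle point? The computation shows an angle O4-C3-Br7 of 176° at the saddle. How long are the forming and breaking bonds in that structure? The optimised geometry has lengths of 1.99 Å for O4-C3 and 2.41 Å for C3-Br7 in the transition structure. For comparison, the computed structures give a C3-Br7 distance of 1.96 Å in the path's first minimum and an O4-C3 distance of 1.46 Å at the end of the path.

What do these lengths mean in terms of bonding? In what follows, Wiberg bond orders and charges come from GFN2-xTB. The saddle point carries an O4-C3 bond order of 0.34 at the saddle and a C3-Br7 bond order of 0.56. Does the bond that joins O4 to the ring take part as well? The same structure has a C2-O4 bond order of 1.36. Which partner gives electrons? In the calculation, the substrate has given up charge at the transition state, and the bromomethane has taken up charge at the transition state.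

That leaves the height of the step. OrbMol v2 (a neural network potential) gave both geometries and energies. For the energies, the scale is gas-phase free energy (Grimme's treatment of low modes, 298 K, 1 atm), from the partners' complex, if nothing else is said. The step has a barrier of 16.6 kcal/mol. The barrier comes from a single initial conformer. The potential imitates ωB97M-V in def2-TZVPD.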